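A benzene ring, an isoxazole and a piperidine make up this amide: `c1c(ccc(C(F)(F)F)c1)-c1c(Cl)c(no1)[C:5](=[O:9])[N:7]1[CH2:4][CH2:3][CH:1]([OH:2])[CH2:6][CH2:8]1`. The benzene ring bears a trifluoromethyl group at the position opposite its single bond to the isoxazole, and that bond reaches the isoxazole carbon next to the ring oxygen. The neighbouring isoxazole carbon carries chlorine, and the one after it carries the carbonyl carbon C5, with its oxygen O9. C5 is bonded to N7, the piperidine nitrogen, and this amide link is the sole tie between the piperidine and the rest of the molecule. No bond forms or breaks: this is a piperidine ring moving out of its chair. The atoms that fold are C8, C6, C1, C3, C4 and N7, the whole ring, while the aromatic part rides on C5 as a passenger. C1 stands across the ring from N7 and holds the hydroxyl oxygen O2; C3 and C6 flank it, C4 and C8 flank the nitrogen, and all four are plain methylene carbons. Both geometries and energies were taken from the neural network potential OrbMol v2. The drawing leaves several matters open. Which way does the hydroxyl point at the start? O2 on C1 is axial in the starting chair. A chair with an axial group need not be the lower of the ring's two chairs. What forms does the ring occupy at either end of the step? The ring starts as a chair and ends as a twist-boat. How far does the ring pucker along the way? The total pucker of the ring is 0.56 Å in the chair, 0.58 Å at the saddle point and 0.77 Å in the twist-boat. Does the nitrogen keep its three bonds in one plane as the ring folds? The sum of the three bond angles at N7 goes from about 360° in the chair to 360° in the transition structure and to about 355° in the twist-boat. Does the amide unit stay flat about C5-N7 at the top of the path? At the saddle point the departure from flat about C5-N7 comes to about 0°. The potential was fitted to ωB97M-V in def2-TZVPD. How much energy does the folding take? The zero is the starting form, with gas-phase electronic energy. The ring passes over a saddle point 8.2 kcal/mol above the start. The path was traced from a single starting conformer. The step ends 3.7 kcal/mol above its start. Against this stands a return barrier of 4.5 kcal/mol. This is the first leg of a ring inversion; the way on to the other chair was not computed.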